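Bonds to make in `C/[N+:8]([CH2-:9])=[CH:2]/C#N.CO[C:7](C)=[CH2:4]>>CO[C@@:7]1(C)[C@@H:2](C#N)[N:8](C)[CH2:9][CH2:4]1` are C2-C7 and C9-C4. As drawn, from left to right, this step is a 1,3-dipolar cycloaddition of an azomethine ylide to an alkene. Nothing breaks outright: C7-C4 drops to a single bond, and the ylide's double bond between nitrogen and the cyano-bearing carbon becomes single as well. In the ylide, N8 carries the formal positive charge and a methyl group. C9 is a methylene end with the formal negative charge, and C2 bears one hydrogen and the cyano group. The alkene is a methyl enol ether: C7 bears a methoxy group and a methyl group, and C4 is a bare methylene end. As drawn, the pairing is C2 to C7 and C9 to C4, so the cyano-bearing carbon meets the carbon with the methoxy group. New in the product is a neutral five-membered ring of C2, C7, C4, C9 and N8, with stereocentres at C2 and C7; C7 now has four neighbours and no hydrogen. Both barriers count from the separated molecules, at B3LYP-D3(BJ)/def2-SVP in the gas phase, with geometries and harmonic frequencies of that level; in this class two molecules meet at the saddle point. The transition state computed for this step is the endo one. Endo and exo go by the alkene's methyl group here, and not by its ether group. Zero-point energy is what a molecule's vibrations keep at absolute zero; a barrier takes in its change from starting point to saddle point. This step has an electronic barrier of 5.1 kcal/mol; with zero-point energy it stands at 6.6 kcal/mol: a correction of +1.5 kcal/mol. +1.6 kcal/mol is the median correction over 62 of the class's steps, and +1.2 kcal/mol to +1.8 kcal/mol holds four in five of them; the step told here lies inside that range. An estimate for a further step of the class: its electronic barrier and 1.6 kcal/mol on top, give or take 0.4 kcal/mol; at least four counted steps in five bear that out. For this step the sum is 6.7 kcal/mol, the computed barrier 6.6 kcal/mol: a gap of 0.1 kcal/mol, inside the margin.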